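`N#CC[N:9]=[N+:6]=[N-:1].CS(=O)(=O)[C:3](C)=[CH2:7]`

Five atoms make up the ring in which the bonds change: N9, N6 and N1 of the azide, and C3 and C7 of the alkene. The azide is `N#CC[N:9]=[N+:6]=[N-:1]`, a chain of three nitrogen atoms. N9 carries the cyanomethyl group, a methylene unit joined to a cyano group. N6 stands in the middle of the chain with a formal positive charge, and N1, the unsubstituted end, has a formal negative charge. The alkene is `CS(=O)(=O)[C:3](C)=[CH2:7]`. Its double bond joins C7, a methylene end with two hydrogens, to C3, which carries a methyl group and a methylsulfonyl group. The sulfur of that group is attached directly to C3 and bears two oxygens and a second methyl group.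

N9-C3 forms, joining the substituted nitrogen to the substituted carbon, and N1-C7 forms, joining the unsubstituted nitrogen to the methylene end. In the same step, N9-N6 drops to a single bond and C3-C7 drops to a single bond. N6-N1 is drawn as a double bond in both the azide and the product.

The product is `CS(=O)(=O)[C@:3]1(C)[N:9](CC#N)[N:6]=[N:1][CH2:7]1`, a neutral five-membered ring that runs N9, N6, N1, C7, C3 and back to N9. It contains three adjacent nitrogen atoms and two adjacent carbon atoms. The cyanomethyl group stays on N9, outside the ring, with its cyano group intact as drawn. C7 is a ring methylene between N1 and C3. The methyl and methylsulfonyl groups both remain on C3, which is now a ring carbon with four different substituents.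

This reaction's class has a card, which rests on 47 reactions of our own computing; each is, as drawn, a 1,3-dipolar cycloaddition of an azide to an alkene, and has a path that joins its two ends; all of them are computed here along the path that bonds the substituted carbon of the alkene to the substituted nitrogen of the azide, and pair an azide with a 1,1-disubstituted alkene. A barrier counts from the separated molecules; all energies are electronic, at ωB97M-V/def2-TZVP//B3LYP-D3(BJ)/def2-SVP in the gas phase. On the card the middle eight tenths of the barriers run from 16.1 kcal/mol to 21.1 kcal/mol, around a median of 18.1 kcal/mol. As an estimate for a member left out, the median of the others has a mean absolute error of 2.1 kcal/mol; for 57% of the members it lies within two kcal/mol. Left out in its turn, this reaction is given 18.3 kcal/mol. Computed for this reaction itself, the barrier is 14.5 kcal/mol. This barrier lies under the lower end of the span in which eight of ten of the card's barriers lie. At 3.8 kcal/mol too high, the estimate's miss is larger than the card's mean error of 2.1 kcal/mol. At the saddle point, N9-C3: between 2.15 Å and 2.27 Å in eight of ten of the card's reactions, 2.20 Å by the card's estimate, 2.14 Å in the calculation; N1-C7: between 1.99 Å and 2.12 Å in eight of ten of the card's reactions, 2.06 Å by the card's estimate, 2.07 Å in the calculation. By how far its bonds have changed, this is an early transition state.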